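`O=[C:2]=[C:6](Cl)Cl.C[C:5]#[C:9]C1CCCC1`

Two chlorine atoms sit on C6 and the carbonyl oxygen on C2, while a methyl group sits on C5 and a cyclopentyl ring on C9, in `O=[C:2]=[C:6](Cl)Cl.C[C:5]#[C:9]C1CCCC1>>C[C:5]1=[C:9](C2CCCC2)[C:6](Cl)(Cl)[C:2]1=O`. As drawn, from left to right, this step is a [2+2] cycloaddition of a ketene with an alkyne to a cyclobutenone. Two bonds form, C6-C9 and C2-C5, and they close a four-membered ring of C2, C5, C9 and C6. C6-C2 drops to a single bond. C5-C9, triple in the alkyne, is a double bond in the ring. C6 keeps both chlorine atoms, and C2 keeps its oxygen as a ketone.

The saddle point and the minima on both sides were optimised at B3LYP-D3(BJ)/def2-SVP, and every other level here is a single point on those geometries. How high is the barrier at each level, and how large is the shift from the geometry's own level? The setting, unless another is named: electronic energy, B3LYP-D3(BJ)/def2-SVP, the gas phase, with a barrier measured from the separated molecules.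

The series of shifts opens with the two levels that share one basis set. With B3LYP-D3(BJ)/def2-SVP as the reference, B3LYP/6-31G(d)//B3LYP-D3(BJ)/def2-SVP gives a barrier, counted from the separated molecules, that is 9.8 kcal/mol higher, in electronic energy in the gas phase. On the same basis set, with B3LYP-D3(BJ)/def2-SVP as the reference, B3LYP-D3(BJ)/6-31G(d)//B3LYP-D3(BJ)/def2-SVP gives a barrier, counted from the separated molecules, that is 1.1 kcal/mol lower, in electronic energy in the gas phase. Next in the series stands B3LYP-D3(BJ)/def2-TZVP. For this level, with B3LYP-D3(BJ)/def2-SVP as the reference, B3LYP-D3(BJ)/def2-TZVP//B3LYP-D3(BJ)/def2-SVP gives a barrier, counted from the separated molecules, that is 3.9 kcal/mol higher, in electronic energy in the gas phase. A second functional then enters, on two basis sets. With B3LYP-D3(BJ)/def2-SVP as the reference, M06-2X/6-311+G(d,p)//B3LYP-D3(BJ)/def2-SVP gives a barrier, counted from the separated molecules, that is 4.9 kcal/mol higher, in electronic energy in the gas phase. On the other basis set, with B3LYP-D3(BJ)/def2-SVP as the reference, M06-2X/def2-TZVP//B3LYP-D3(BJ)/def2-SVP gives a barrier, counted from the separated molecules, that is 7.8 kcal/mol higher, in electronic energy in the gas phase.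

What are the barriers themselves, in the same order? The geometry's own level gives a 2.3 kcal/mol barrier at B3LYP-D3(BJ)/def2-SVP in the gas phase, in electronic energy, above the separated molecules. Next comes a 12.1 kcal/mol barrier at B3LYP/6-31G(d)//B3LYP-D3(BJ)/def2-SVP in the gas phase, in electronic energy, above the separated molecules. The third entry holds a 1.2 kcal/mol barrier at B3LYP-D3(BJ)/6-31G(d)//B3LYP-D3(BJ)/def2-SVP in the gas phase, in electronic energy, above the separated molecules and an 8.0 kcal/mol barrier at B3LYP-D3(BJ)/6-31G(d)//B3LYP-D3(BJ)/def2-SVP in the gas phase, in electronic energy, above the complex of the two partners. One caution: in a basis of this size each partner borrows the other's basis functions once the two are close, which lowers the complex and the transition state by a few kcal/mol against the separated molecules (basis-set superposition). The series continues with a 6.2 kcal/mol barrier at B3LYP-D3(BJ)/def2-TZVP//B3LYP-D3(BJ)/def2-SVP in the gas phase, in electronic energy, above the separated molecules. The second functional opens with a 7.2 kcal/mol barrier at M06-2X/6-311+G(d,p)//B3LYP-D3(BJ)/def2-SVP in the gas phase, in electronic energy, above the separated molecules. The series closes with a 10.1 kcal/mol barrier at M06-2X/def2-TZVP//B3LYP-D3(BJ)/def2-SVP in the gas phase, in electronic energy, above the separated molecules.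

How do the two sides of the step stand to each other in energy? The geometry's own level gives a reaction energy of -62.1 kcal/mol at B3LYP-D3(BJ)/def2-SVP in the gas phase, in electronic energy, between the separate, relaxed molecules of the two sides. Next comes a reaction energy of -53.4 kcal/mol at B3LYP/6-31G(d)//B3LYP-D3(BJ)/def2-SVP in the gas phase, in electronic energy, between the separate, relaxed molecules of the two sides. The third entry is a reaction energy of -63.1 kcal/mol at B3LYP-D3(BJ)/6-31G(d)//B3LYP-D3(BJ)/def2-SVP in the gas phase, in electronic energy, between the separate, relaxed molecules of the two sides. The series continues with a reaction energy of -53.9 kcal/mol at B3LYP-D3(BJ)/def2-TZVP//B3LYP-D3(BJ)/def2-SVP in the gas phase, in electronic energy, between the separate, relaxed molecules of the two sides. The second functional opens with a reaction energy of -58.8 kcal/mol at M06-2X/6-311+G(d,p)//B3LYP-D3(BJ)/def2-SVP in the gas phase, in electronic energy, between the separate, relaxed molecules of the two sides. The series closes with a reaction energy of -54.0 kcal/mol at M06-2X/def2-TZVP//B3LYP-D3(BJ)/def2-SVP in the gas phase, in electronic energy, between the separate, relaxed molecules of the two sides.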